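The bonds to be made and broken stand in this drawing: `C[C:5](=[S:9])[O:1][c:3]1ccccc1-c1ccc(Cl)cc1>>C[C:5]([S:9][c:3]1ccccc1-c1ccc(Cl)cc1)=[O:1]`. C3-S9 forms and C3-O1 breaks, so the ring carbon C3 trades its oxygen for the sulfur already bonded to C5. In the same step, O1-C5 rises to a double bond and C5-S9 drops to a single bond. C5 keeps its methyl group throughout. The ring position next to C3 carries a second benzene ring with a chlorine on it, and none of that ring's bonds is drawn as changing. The step drawn here, read from left to right, is a 1,3 shift of an aryl group from oxygen to sulfur in O-aryl thiono compounds.

A chemist reading this step has two plain questions. How high is the barrier to getting the aryl group across from O1 to S9? And how far does that figure differ from one level of theory to another? The saddle point and the minima on both sides were optimised at B3LYP-D3(BJ)/def2-SVP, and every other level here is a single-point energy on those structures. Energies are given in electronic energy at B3LYP-D3(BJ)/def2-SVP in the gas phase and a barrier is counted from the reactant at its lowest located minimum, unless something else is named.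

Start with what each change of level does to the figure for this one saddle point, taking the two single points that share a functional as a pair. In electronic energy in the gas phase, the change from B3LYP-D3(BJ)/def2-SVP to M06-2X/6-311+G(d,p)//B3LYP-D3(BJ)/def2-SVP raises the barrier, counted from the reactant at its lowest located minimum, by 4.4 kcal/mol. Now swap the basis set within that pair: in electronic energy in the gas phase, the change from B3LYP-D3(BJ)/def2-SVP to M06-2X/def2-TZVP//B3LYP-D3(BJ)/def2-SVP raises the barrier, counted from the reactant at its lowest located minimum, by 5.0 kcal/mol. A different functional on that last basis set comes next: in electronic energy in the gas phase, the change from B3LYP-D3(BJ)/def2-SVP to PBE0-D3(BJ)/def2-TZVP//B3LYP-D3(BJ)/def2-SVP moves the barrier, counted from the reactant at its lowest located minimum, by 0.9 kcal/mol: the two values count as about the same. The remaining single point keeps the basis set of the geometry's own level: in electronic energy in the gas phase, the change from B3LYP-D3(BJ)/def2-SVP to ωB97X-D/def2-SVP//B3LYP-D3(BJ)/def2-SVP raises the barrier, counted from the reactant at its lowest located minimum, by 4.4 kcal/mol.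

With those differences in hand, now the barriers themselves, in the same order of levels, headed by the geometry's own. The barrier in electronic energy above the reactant at its lowest located minimum in the gas phase, always with the saddle point and the minima on both sides as optimised at B3LYP-D3(BJ)/def2-SVP, comes to 42.1 kcal/mol at B3LYP-D3(BJ)/def2-SVP, 46.5 kcal/mol at M06-2X/6-311+G(d,p), 47.1 kcal/mol at M06-2X/def2-TZVP, 41.2 kcal/mol at PBE0-D3(BJ)/def2-TZVP and 46.5 kcal/mol at ωB97X-D/def2-SVP.

The step also has an end point to price: the product, where S9 is bonded to C3 and O1 is the carbonyl oxygen on C5. Its energy against the starting material comes next, level by level, in that same order. The calculation lands on a reaction energy that comes to -10.0 kcal/mol in electronic energy between the reactant and the product, each at its lowest located minimum at B3LYP-D3(BJ)/def2-SVP in the gas phase. The pair of single points has a reaction energy that comes to -9.8 kcal/mol in electronic energy between the reactant and the product, each at its lowest located minimum at M06-2X/6-311+G(d,p)//B3LYP-D3(BJ)/def2-SVP in the gas phase and a reaction energy that comes to -9.7 kcal/mol in electronic energy between the reactant and the product, each at its lowest located minimum at M06-2X/def2-TZVP//B3LYP-D3(BJ)/def2-SVP in the gas phase. Next stands a reaction energy that comes to -12.4 kcal/mol in electronic energy between the reactant and the product, each at its lowest located minimum at PBE0-D3(BJ)/def2-TZVP//B3LYP-D3(BJ)/def2-SVP in the gas phase. The remaining single point closes with a reaction energy that comes to -9.2 kcal/mol in electronic energy between the reactant and the product, each at its lowest located minimum at ωB97X-D/def2-SVP//B3LYP-D3(BJ)/def2-SVP in the gas phase.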